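At the reactant end of the path, before any bond has started to change, the step stands with its labels in place: `CCC(=O)[C@H:9]1[CH:8]=[CH:2][O:3]1>>CCC(=O)/[CH:9]=[CH:8]/[CH:2]=[O:3]`.

The step drawn here, read from left to right, is a four-electron ring opening of a 2H-oxete.

What is the molecule at this end? It is `CCC(=O)[C@H:9]1[CH:8]=[CH:2][O:3]1`, a four-membered ring. The ring members, taken in order, are O3, C2, C8 and C9. O3 is bonded to both C2 and C9, C2 and C8 share the one double bond of the ring, and C8 is bonded to C9 by a single bond. C9 is the one saturated carbon of the ring.

What stands at the other end? It is `CCC(=O)/[CH:9]=[CH:8]/[CH:2]=[O:3]`, an open chain with no ring left. The same four atoms are still linked in the sequence O3, C2, C8, C9, but now O3 and C2 make up an aldehyde group at the end of the chain. C8 and C9 are joined by a carbon-carbon double bond, drawn trans.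

Which bonds change between these two drawings? O3-C9 breaks, and this is the bond that opens the ring. O3-C2 rises to a double bond. C8-C9 rises to a double bond. C2-C8 drops to a single bond. No new bond joins two atoms that were apart in the reactant.

What do the reacting atoms carry? C9 bears one hydrogen and a propanoyl group: the ketone carbonyl carbon is bonded directly to C9, with an ethyl group beyond it. As drawn, C9 is a stereocentre in the reactant. In the product it is a doubly bonded carbon that still bears one hydrogen and the same propanoyl group, and the stereocentre is gone. C8 and C2 each bear one hydrogen at both ends of the path. O3 bears no further group: it is the ring oxygen in the reactant and the aldehyde oxygen in the product. The bonds within the propanoyl group stay as drawn. The one substituent on the four reacting atoms therefore stands on C9, at one end of the breaking bond. On the path between the two structures, the transition state has a carbonyl group turned s-cis to the reacting double bond beside it.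

How far a bond has come means the share that it has made of its change in Wiberg bond order between the path's two ends; energies are electronic, at B3LYP-D3(BJ)/def2-SVP, in the gas phase, counted from the minimum at the reactant end of the path. The barrier comes to 24.1 kcal/mol, the reaction energy to -29.9 kcal/mol. At the saddle point O3-C9 measures 1.97 Å (bond order 0.54).

At the saddle point the breaking bond has come 45% of its way; its class, 209 steps computed alike, has a median of 48%, with eight of ten from 45% to 57%: this step lies at the lower edge of that span. Halved at the median of their reaction energies, -27.6 kcal/mol, these steps show a median of 48% at the saddle points of the more downhill half and of 50% in the other half: in this class the two halves do not part clearly; this step is of the more downhill half. Three classes computed alike, in the order of their median reaction energies, each with that median and with the median of how far the bonds have come at its saddle points: a diimide reduction of an alkyne, 67 steps: -89.5 kcal/mol, 15%; this step's class, 209 steps: -27.6 kcal/mol, 48%; a Cope rearrangement, 509 steps: -2.0 kcal/mol, 49%.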